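How high is the barrier of the step below at each of four levels of theory, and how far does each value lie from that of the level that supplied the geometries?

In `c1ccc([CH:2]=[N+:8]=[N-:4])cc1.FC(F)(F)OC[C:9]#[CH:3]>>FC(F)(F)OC[C:9]1=[CH:3][C@@H:2](c2ccccc2)[N:8]=[N:4]1`, C2 carries a phenyl group and one hydrogen and stands at the end of the chain of C2, N8 and N4. N8 has the formal positive charge and N4 the formal negative charge. In the second molecule, C3 carries one hydrogen, and C9 carries a methylene group whose oxygen bears the trifluoromethyl group. C3 and C9 are the two ends of the triple bond.

The step drawn here, read from left to right, is a 1,3-dipolar cycloaddition of a diazo compound to an alkyne.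

Two new bonds are needed to join these molecules: C2-C3 forms, and N4-C9 forms. C2-N8 drops to a single bond, and C3-C9 drops to a double bond. The product has a five-membered ring of C9, C3, C2, N8 and N4, and it carries no formal charges. At the saddle point, the reacting atoms form a ring of five atoms.

The saddle point and the minima on both sides were optimised at B3LYP-D3(BJ)/def2-SVP, and every other level is a single point on those geometries. Two questions are open. What barrier does each level assign to this saddle point? And what does each assign to the reaction as a whole?

The setting, unless another is named: electronic energy, B3LYP-D3(BJ)/def2-SVP, the gas phase, with a barrier measured from the separated molecules. The starting value for this step is a 9.6 kcal/mol barrier above the separated molecules, in electronic energy at B3LYP-D3(BJ)/def2-SVP in the gas phase.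

The first single point returns a 9.0 kcal/mol barrier above the separated molecules, in electronic energy at PBE0-D3(BJ)/def2-SVP//B3LYP-D3(BJ)/def2-SVP in the gas phase. The second comes out as a 15.0 kcal/mol barrier above the separated molecules, in electronic energy at M06-2X/def2-TZVP//B3LYP-D3(BJ)/def2-SVP in the gas phase. The third brings a 12.9 kcal/mol barrier above the separated molecules, in electronic energy at ωB97M-V/def2-TZVP//B3LYP-D3(BJ)/def2-SVP in the gas phase.

Now the two ends of the step, taken in the same sequence. The level of the geometries yields a reaction energy that comes to -52.0 kcal/mol between the separate, relaxed molecules of the two sides, in electronic energy at B3LYP-D3(BJ)/def2-SVP in the gas phase. The first single point on the minima returns a reaction energy that comes to -60.6 kcal/mol between the separate, relaxed molecules of the two sides, in electronic energy at PBE0-D3(BJ)/def2-SVP//B3LYP-D3(BJ)/def2-SVP in the gas phase. The second yields a reaction energy that comes to -49.6 kcal/mol between the separate, relaxed molecules of the two sides, in electronic energy at M06-2X/def2-TZVP//B3LYP-D3(BJ)/def2-SVP in the gas phase. The third brings a reaction energy that comes to -55.5 kcal/mol between the separate, relaxed molecules of the two sides, in electronic energy at ωB97M-V/def2-TZVP//B3LYP-D3(BJ)/def2-SVP in the gas phase.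

That leaves the second half of the question: how far does each barrier lie from the starting value? The three single points are taken once again in the same sequence.

Set against B3LYP-D3(BJ)/def2-SVP, PBE0-D3(BJ)/def2-SVP//B3LYP-D3(BJ)/def2-SVP moves the barrier, counted from the separated molecules, by 0.6 kcal/mol: the two values count as about the same; both barriers are in electronic energy in the gas phase.

Next, set against B3LYP-D3(BJ)/def2-SVP, M06-2X/def2-TZVP//B3LYP-D3(BJ)/def2-SVP raises the barrier, counted from the separated molecules, by 5.4 kcal/mol; both barriers are in electronic energy in the gas phase.

Finally, set against B3LYP-D3(BJ)/def2-SVP, ωB97M-V/def2-TZVP//B3LYP-D3(BJ)/def2-SVP raises the barrier, counted from the separated molecules, by 3.3 kcal/mol; both barriers are in electronic energy in the gas phase.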